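Look at `O=[N+]([O-])c1ccc(/[C:1]([CH:3]=[CH2:4])=[CH:9]/[CH:8]=[C:7]=O)cc1>>O=[N+]([O-])c1ccc([C:1]2=[CH:3][CH2:4][C:7](=O)[CH:8]=[CH:9]2)cc1` and start with the bonds: C7-C4 is the one bond to make, and no bond breaks outright. What happens to the rest? Five bonds change their order. C3-C4 drops to a single bond, C9-C1 drops to a single bond and C7-C8 drops to a single bond, while C1-C3 rises to a double bond and C8-C9 rises to a double bond.

Now read the reactant off the page. Which atom carries what? C1 is the branch point: it bears the nitrophenyl group, a vinyl arm made of C3 and C4, and a chain that runs through C9 and C8 to C7. C7 is the central carbon of a ketene, double-bonded to C8 and to the oxygen, and C4 is the methylene end of the vinyl arm.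

Walk along the carbons from one end: C4, C3, C1, C9, C8, C7. In the reactant the links along that walk run double, single, double, single, double. In the product the same walk runs single, double, single, double, single, and the new bond C7-C4 joins its two ends, so a six-membered ring closes.

What else changes? No hydrogen moves: C4 is a methylene carbon on both sides, now in the ring between C3 and C7. C7 keeps its oxygen as a ring carbonyl, and the nitrophenyl group is untouched.

How high is the barrier to that one new bond?

No structure was relaxed in a solvent: each number there rests on single points at the gas-phase geometries and is set against the gas phase; energies are electronic, at B3LYP-D3(BJ)/def2-SVP, the barrier counted from the minimum at the reactant end of the path; 0.5 kcal/mol or less counts as about the same.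

The calculation finds a barrier of 6.9 kcal/mol in the gas phase for this step.

C7-C4 is the bond that closes the ring, and the nitrophenyl group stays on C1.

With the conductor-like model, acetonitrile lowers the barrier by 0.5 kcal/mol; toluene lowers it by 0.3 kcal/mol: both count as about the same as in the gas phase.

With SMD, acetonitrile lowers the barrier by 0.8 kcal/mol; toluene lowers it by 0.5 kcal/mol: the second counts as about the same as in the gas phase.

The conductor-like model and SMD lie within 0.5 kcal/mol of each other in the barrier, for each solvent.

Charges are IAO charges.

The labelled atoms are the chain carbons C1, C3, C4, C7, C8 and C9: C7-C4 is the new bond, C1-C3 and C8-C9 rise to double bonds, and C3-C4, C9-C1 and C7-C8 drop to single bonds.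

Signs aside, the labelled atoms bear 0.13 e less charge at the transition state than at the reactant end of the path.

Take 100 steps computed alike whose labelled atoms bear over 0.10 e less charge, signs aside, at the transition state: acetonitrile in the conductor-like model lowers the barrier in 31 of them, leaves it about the same in 35 and raises it in 34; this step is among the 35 with about the same barrier; in SMD acetonitrile lowers this step's barrier.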